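`C[C@@H](C=O)[c:1]1[n:2][s:6][c:3](=O)[o:4]1`

C1 of the ring carries a stereocentre bearing a methyl group and an aldehyde group, and C3 carries a carbonyl oxygen outside the ring. The step as drawn is `C[C@@H](C=O)[c:1]1[n:2][s:6][c:3](=O)[o:4]1>>C[C@@H](C=O)[C:1]#[N+:2][S-:6].O=[C:3]=[O:4]`. As drawn, from left to right, this step is a loss of carbon dioxide from a 1,3,4-oxathiazol-2-one to a nitrile sulfide. The reactant, `C[C@@H](C=O)[c:1]1[n:2][s:6][c:3](=O)[o:4]1`, is a five-membered heterocycle that bears no formal charge. Within that ring, C3 is bonded to both S6 and O4, and O4 is also bonded to C1. Two bonds break, C1-O4 and S6-C3, and the ring opens into two molecules. No new bond joins a pair of atoms that were unbonded on the reactant side. One product, `C[C@@H](C=O)[C:1]#[N+:2][S-:6]`, is the nitrile sulfide, an open chain ending in S6. In this molecule C1-N2 is drawn as a triple bond, whereas it is a ring bond in the reactant. N2 bears a formal positive charge, and S6, now bonded to N2 alone, bears a formal negative charge. These two opposite charges stand on adjacent atoms. The other product, `O=[C:3]=[O:4]`, is carbon dioxide, which holds C3 and O4. Here O4 is bonded to C3 alone, and C3-O4 is drawn as a double bond. Everything here is at B3LYP-D3(BJ)/def2-SVP in the gas phase, the geometries and harmonic frequencies too; both reaction energies are differences between the separate, relaxed molecules of the two sides, product side less reactant side; in this class one molecule becomes two; 298.15 K, every species an ideal gas at 1 atm. In electronic energy the reaction energy is 16.2 kcal/mol, in free energy 2.1 kcal/mol: this step's correction comes to -14.1 kcal/mol. -12.7 kcal/mol is the entropy term by itself: splitting one molecule into two trades vibration for translation and rotation; beside the entropy term stands -1.4 kcal/mol of zero-point energy and thermal enthalpy. For the 8,144 computed steps of whatever class in which one molecule becomes two, the largest with 24 non-hydrogen atoms, the corrections have their median at -15.1 kcal/mol; -17.1 kcal/mol to -13.3 kcal/mol holds four in five; for a step whose class is not counted, that gives: electronic reaction energy less 15.1 kcal/mol, margin 2.0 kcal/mol. The margin is too narrow for some kinds of splitting, though, which take off about 18 kcal/mol. Among 261 counted steps of this class the median correction is -14.0 kcal/mol; -14.4 kcal/mol to -13.8 kcal/mol holds four in five; this step's own correction lies inside that range. The finer rule puts the reaction energy in free energy of a further step of the class at its electronic reaction energy less 14.0 kcal/mol, margin 0.4 kcal/mol (how far that range reaches from its median); a margin here is on the correction alone, not on the reaction energy's own accuracy. For this step the coarser estimate is 1.1 kcal/mol, the computed value 2.1 kcal/mol: 1.0 kcal/mol away, inside the coarser rule's margin of 2.0 kcal/mol. By the class's rule the estimate is 16.2 kcal/mol less 14.0 kcal/mol, or 2.2 kcal/mol: a gap of 0.1 kcal/mol to the computed 2.1 kcal/mol, inside that rule's margin of 0.4 kcal/mol; of the two the class's rule lands nearer.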